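`C[Si](C)(C)O[C:6]1=[CH:7][C@H:4](C)[O:8]1>>C[Si](C)(C)O[C:6](/[CH:7]=[CH:4]/C)=[O:8]`

`C[Si](C)(C)C[C:6]1=[CH:7][C@H:4](C)[O:8]1>>C[Si](C)(C)C[C:6](/[CH:7]=[CH:4]/C)=[O:8]`

As drawn, from left to right, either reaction is a four-electron ring opening of a 2H-oxete.

One swap separates the two: the atom linking the trimethylsilyl group to C6 is an oxygen in the trimethylsiloxy member and a methylene carbon in the (trimethylsilyl)methyl member. The rest of both drawings is the same. Each reactant is a four-membered ring of three carbons and one oxygen, with one double bond inside the ring. Ring map, for later: C6 is double-bonded to C7, C7 is bonded to C4, C4 is the stereocentre and carries a methyl group and a hydrogen, and O8 closes the ring between C4 and C6. The bond changes are shared by both reactions. O8-C4 breaks, and it is the one bond that breaks. O8-C6 rises to a double bond. C7-C4 rises to a double bond. C6-C7 drops to a single bond. The changed group sits on C6, itself a reacting atom: C6 is bonded to O8, one end of the breaking bond, and both of its ring bonds change order. Products are open chains: the trimethylsiloxy member gives a trimethylsilyl ester, the (trimethylsilyl)methyl member a ketone, each with C6 as the carbonyl carbon, O8 as the carbonyl oxygen, and a trans double bond between C7 and C4.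

At 1.0 kcal/mol or less a gap counts as too close to call; both members' barriers are counted from the reactant at its lowest located minimum; one set of geometries, from B3LYP-D3(BJ)/def2-SVP, serves both levels; the numbers compared are electronic energies in the gas phase.

At B3LYP-D3(BJ)/def2-SVP, the trimethylsiloxy member has a barrier of 18.4 kcal/mol and the (trimethylsilyl)methyl member one of 22.3 kcal/mol; between the two lies a gap of 3.9 kcal/mol, the trimethylsiloxy member being the lower.

At B3LYP-D3(BJ)/def2-TZVP one finds a barrier of 16.6 kcal/mol for the trimethylsiloxy member and of 20.6 kcal/mol for the (trimethylsilyl)methyl member: the two lie 4.0 kcal/mol apart, and the trimethylsiloxy member has the lower barrier.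

The trimethylsiloxy member's barrier moves by -1.8 kcal/mol from B3LYP-D3(BJ)/def2-SVP to B3LYP-D3(BJ)/def2-TZVP, the (trimethylsilyl)methyl member's by -1.7 kcal/mol; the (trimethylsilyl)methyl member's barrier less the trimethylsiloxy member's makes a gap of +3.9 kcal/mol before the change and of +4.0 kcal/mol after, a move of 0.1 kcal/mol.

Taking the counted pairs of the class together, 368 pairs of 264 reactions, the sizes of the moves have these medians: 1.8 kcal/mol for a barrier, 0.3 kcal/mol for a gap; for eight of ten gaps the move is 0.6 kcal/mol or less; 296 of the pairs have a gap that is called at B3LYP-D3(BJ)/def2-SVP: at B3LYP-D3(BJ)/def2-TZVP the order is kept in 291 of these, turned round in none and too close to call in 5; this pair is among those counted.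

Should a further pair of this class come up, the gap at B3LYP-D3(BJ)/def2-TZVP is estimated as the gap at B3LYP-D3(BJ)/def2-SVP, plus or minus 0.6 kcal/mol in eight cases of ten; a barrier by itself moves by 1.8 kcal/mol in the median, at least twice as far as a gap (0.3 kcal/mol); these numbers are on the change of level alone, not on how true either level is.

The gap of this pair moves by 0.1 kcal/mol, which lies within the 0.6 kcal/mol that covers eight cases of ten; and the order stands: the lower barrier is the trimethylsiloxy member's at B3LYP-D3(BJ)/def2-SVP and at B3LYP-D3(BJ)/def2-TZVP.

How often such an estimate holds was counted on some computed cases of the class; for further cases it may hold less often.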